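`CC(C)C[S@@:8]([S:1][CH3:6])=[O:7]`

S8 in `[CH3:6][S:1][S@@:8](=[O:7])CC(C)C` bears three groups: an isobutyl group through its methylene carbon, a double bond to O7, and a single bond to S1. Next door, S1 bears the methyl carbon C6, and H6 is one of the three hydrogens on C6. The step as drawn: `CC(C)C[S@@:8]([S:1][CH3:6])=[O:7]>>[CH2:6]=[S:1].CC(C)C[S:8][OH:7]`. The step drawn here, read from left to right, is a syn elimination of a thiosulfinate over five centres, giving a thiocarbonyl compound and a sulfenic acid. Two bonds break, H6-C6 and S1-S8, and one forms, H6-O7. At the saddle point the reacting atoms H6, C6, S1, S8 and O7 form a ring of five atoms. C6-S1 rises to a double bond, with C6 a methylene end in `[CH2:6]=[S:1]`. S8-O7 drops to a single bond, and in `CC(C)C[S:8][OH:7]` O7 bears the former H6 as a hydroxyl group, while S8 has two neighbours, the isobutyl group's methylene carbon and O7. The two barriers are taken from the reactant at its lowest located minimum; one level serves throughout, B3LYP-D3(BJ)/def2-SVP in the gas phase, for geometries and harmonic frequencies too; in this class one molecule passes through the saddle point. Vibrations keep half a quantum each even at absolute zero: the zero-point energy; its change on the way to the saddle point goes into the barrier. This step has an electronic barrier of 18.2 kcal/mol; with zero-point energy it stands at 15.0 kcal/mol: a correction of -3.2 kcal/mol. Over 96 counted steps of the class: a median correction of -3.5 kcal/mol, -3.9 kcal/mol to -3.3 kcal/mol for four in five; this step's correction lies over that range. An estimate for a further step of the class: its electronic barrier with 3.5 kcal/mol taken off, give or take 0.4 kcal/mol; at least four counted steps in five bear that out. Applied here the rule yields 14.7 kcal/mol, the calculation 15.0 kcal/mol; that leaves 0.3 kcal/mol, which is inside the margin; the margin is the greater distance from the median to an end of the range, so a step past the end nearer the median may still fall inside it. A basis as small as def2-SVP describes oxidised sulfur poorly. This step's electronic barrier is better taken from ωB97M-V/def2-TZVP, which on the same geometries gives 29.6 kcal/mol.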